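Let us put the step on the board: `c1ccccc1-c1cc(c(n1[CH:2]C(C)C)-c1ccco1)-c1occc1.[CH2:7]=[CH:6]C#N>>o1c(ccc1)-c1c(-c2occc2)n(c(-c2ccccc2)c1)[C@@H:2](C(C)C)[CH2:7][CH:6]C#N`. C2 carries an isopropyl group, one hydrogen and the ring nitrogen. The two ring carbons next to that nitrogen bear a phenyl group and a furyl group, and a second furyl group sits on the neighbouring ring carbon. In the other partner, C6 bears the cyano group and C7 is a bare methylene end. The change drawn is an attack of a carbon radical on an alkene bearing an acceptor group. One new bond forms, C2-C7, and C7-C6 becomes single. In the product the unpaired electron sits on C6, beside the cyano group.

What would we look for here? From the structures one would expect a fairly nucleophilic radical at C2. The forecaster reasoned that the ring should help charge transfer into the cyano-substituted alkene. The forecaster expected that polar match and the new sigma bond to favour an early transition state. The forecaster expected the twisted aryl groups to shield C2 partly and to raise the barrier somewhat. The forecaster thought that the partners would give up some of their binding at the transition state and would lose entropy as well. The forecaster concluded that these free energy terms would raise the barrier further. The forecaster judged that the forming C2-C7 bond should stay long at that early transition state.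

Now we look at the transition state. The optimised structure has a C2-C7 distance of 2.26 Å at the saddle point. The guess of 2.30 Å for C2-C7 is 0.04 Å longer than the calculated value. Turning to the alkene bond, we have C7-C6 measuring 1.33 Å at the reactant end of the path and a C7-C6 distance of 1.36 Å in the transition structure.

How high does the saddle point stand? The neural network potential OrbMol v2 gave the energies and structures. Barriers count from the complex of both partners, in gas-phase free energy (1 atm, 298 K, Grimme's treatment of low modes). For this step we get a barrier of 7.2 kcal/mol. The blind forecast of 10.5 kcal/mol for the barrier lies 3.3 kcal/mol over the calculated value. The start is one located arrangement of the partners, in one conformer, which need not be the lowest.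

On the product side, the two bonds show C2-C7 at 1.55 Å at the product end and a C7-C6 distance of 1.49 Å at the path's end. The last figure for the step is a reaction energy of -19.3 kcal/mol between the path's two minima. The potential imitates ωB97M-V in def2-TZVPD.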